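Start with the ring of six reacting atoms at the saddle point, and trace it in the reaction as drawn: `C/[CH:6]=[CH:5]/[N:1]=[C:8]=N.C[CH2:7]C>>[H]/N=[CH:8]\[N:1]=[CH:5]/[CH:6](C)[CH:7](C)C`. Go round it with me: C7, H7, C8, N1, C5, C6, and back to C7. What has to happen in that ring? You can read it off the two sides. On the left, C6 carries a methyl group and is double-bonded to C5, and C5 is joined to N1. N1 is double-bonded to C8, which also has a double bond to the terminal nitrogen. In the second molecule, C7 is the central carbon of the chain and carries H7. On the right, the former H7 is bonded to C8, and C7 is bonded to C6. So two bonds form, C6-C7 and C8-H7, and one breaks, C7-H7. Three others change order: C8-N1 drops to a single bond, C5-N1 rises to a double bond, and C6-C5 drops to a single bond.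

Where do the structures come from? The saddle point and the minima on both sides were optimised at B3LYP-D3(BJ)/def2-SVP in the gas phase, and every other level you meet here is a single point on those structures. That leaves two open questions. How high is the barrier? And how far does the number differ from level to level?

Now for the convention: unless something else is named, an energy here is an electronic energy at B3LYP-D3(BJ)/def2-SVP in the gas phase, and a barrier is counted from the separated molecules. For the level that found the structures, the calculation arrives at a barrier in electronic energy above the separated molecules at B3LYP-D3(BJ)/def2-SVP in the gas phase that comes to 55.7 kcal/mol. The first single point leaves out the dispersion term, and there you meet a barrier in electronic energy above the separated molecules at B3LYP/def2-SVP//B3LYP-D3(BJ)/def2-SVP in the gas phase that comes to 64.7 kcal/mol. The next single point yields a barrier in electronic energy above the separated molecules at M06-2X/def2-TZVP//B3LYP-D3(BJ)/def2-SVP in the gas phase that comes to 64.3 kcal/mol. The last one gives a barrier in electronic energy above the separated molecules at ωB97M-V/def2-TZVP//B3LYP-D3(BJ)/def2-SVP in the gas phase that comes to 63.4 kcal/mol.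

What does the dispersion term do at the geometry's own level? At B3LYP-D3(BJ)/def2-SVP, in electronic energy, the D3(BJ) dispersion term lowers the barrier, counted from the separated molecules, by 9.0 kcal/mol. And the two remaining single points, measured against that level? Take them in the order you just heard. Going from B3LYP-D3(BJ)/def2-SVP to M06-2X/def2-TZVP//B3LYP-D3(BJ)/def2-SVP, in electronic energy in the gas phase, raises the barrier, counted from the separated molecules, by 8.6 kcal/mol. Finally, going from B3LYP-D3(BJ)/def2-SVP to ωB97M-V/def2-TZVP//B3LYP-D3(BJ)/def2-SVP, in electronic energy in the gas phase, raises the barrier, counted from the separated molecules, by 7.8 kcal/mol.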